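Drawn as `Fc1ccc([C:9]2([C:2](=[O:4])[N-:5][Cl:1])CCC2)cc1>>Fc1ccc([C:9]2([N:5]=[C:2]=[O:4])CCC2)cc1.[Cl-:1]`, the anion has a quaternary carbon at C9, which carries a fluorophenyl group, two methylene ends of a carbon ring and the carbonyl carbon C2. That carbon ring is four-membered. C2 bears O4 and N5, and N5 holds the formal negative charge and Cl1. The step drawn here, read from left to right, is a Hofmann rearrangement of an N-haloamide anion to an isocyanate and a halide ion. In the drawn structures, C9-N5 forms, C9-C2 breaks and N5-Cl1 breaks, while C2-N5 rises to a double bond. C9 moves from C2 to the neighbouring N5, so the carbon ring stays intact and the fluorophenyl group stays on C9. Cl1 leaves as the halide ion. What remains open cannot be read from the drawing. Does Cl1 leave while C9 crosses to N5, or does one event end before the other starts? How far has each bond come at the saddle point? Where does the negative charge sit there?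

The bond orders are of Wiberg's kind, in the IAO basis and the charges are IAO charges. The path has a single stage, and its saddle point has a single imaginary frequency of 421i cm-1. The starting anion has C9-C2 measuring 1.56 Å at the reactant end of the path and N5-Cl1 measuring 1.82 Å. The optimised saddle point has C9-N5 at 2.21 Å and C9-C2 at 1.78 Å and N5-Cl1 at 2.38 Å at the transition state, and the isocyanate has C9-N5 measuring 1.46 Å at the product end of the path. Bond by bond, N5-Cl1 stands at 61% of its change in bond order at the transition state, C9-C2 stands at 40% of its change in bond order and C9-N5 stands at 20% of its change in bond order. As for the sequence, along the path C9-C2 changes before C9-N5, and along the path C9-N5 lags behind N5-Cl1. The unit around C2 has a C2-N5 bond order of 1.76 at the transition state and an O4-C2 bond order of 1.58. For the position of this structure between the two ends, the three forming and breaking bonds have made 40% of their change in bond order on average, and the saddle point is central.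

Which atom holds the negative charge at this point? For the departing atom, the calculation finds a charge of -0.15 e on Cl1 at the reactant end of the path and a charge of -0.68 e on Cl1 at the transition state. The nitrogen has a charge of -0.53 e on N5 at the reactant end of the path and a charge of -0.35 e on N5 at the transition state.

How high does the path climb to reach this structure, and where does it end? Energies are given in electronic energy at B3LYP-D3(BJ)/ma-def2-SVP (with p functions on hydrogen) in a conductor-like polarizable continuum model of water and a barrier is counted from the minimum at the reactant end of the path, unless something else is named; the geometries were optimised in that medium too. The calculation gives a barrier that comes to 12.7 kcal/mol above the minimum at the reactant end of the path, in electronic energy at B3LYP-D3(BJ)/ma-def2-SVP (with p functions on hydrogen) in a conductor-like polarizable continuum model of water. The computed step closes with a -46.0 kcal/mol reaction energy between the minima at the two ends of the path, in electronic energy at B3LYP-D3(BJ)/ma-def2-SVP (with p functions on hydrogen) in a conductor-like polarizable continuum model of water. With the geometries unchanged, a better level, ωB97M-V/def2-TZVP, gives this step a barrier of 21.2 kcal/mol and a reaction energy of -38.9 kcal/mol.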